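`Oc1ccc([C@@H:1]([C:7]#[CH:6])[O:5][CH:2]=[CH2:9])cc1`

Let us draw the ring in which the bonds change: C1, O5, C2, C9, C6, C7, six atoms at the saddle point. The reactant is `Oc1ccc([C@@H:1]([C:7]#[CH:6])[O:5][CH:2]=[CH2:9])cc1`, a vinyl ether whose oxygen O5 is attached to C1, the carbon that also carries the hydroxyphenyl ring and the alkyne C7-C6. The product is `Oc1ccc([CH:1]=[C:7]=[CH:6][CH2:9][CH:2]=[O:5])cc1`.

We read the changes off the two drawings. C9-C6 forms between the methylene end of the vinyl group and the alkyne terminus. O5-C1 breaks. C2-O5 rises to a double bond, and this gives the aldehyde. C9-C2 drops to a single bond. C1-C7 rises to a double bond, and the triple bond C7-C6 becomes a double bond, so C1, C7 and C6 end up as an allene next to the arene. One bond forms and one bond breaks, and the four others around the ring change their order.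

Now we need an energy, and with it a convention: the level is B3LYP-D3(BJ)/def2-SVP in the gas phase and the energies are given in electronic energy, unless something else is named; a barrier is counted from the reactant at its lowest located minimum. The saddle point and the minima on both sides were optimised there, and every other level is a single point on those structures.

What do we want to know? How high is the barrier at the geometry's own level? What does the dispersion term do to it? What does a change of basis set do, and what a change to each of the two other levels?

We take the shifts in turn, beginning with dispersion: at B3LYP-D3(BJ)/def2-SVP, in electronic energy, the D3(BJ) dispersion term lowers the barrier, counted from the reactant at its lowest located minimum, by 1.2 kcal/mol. Next we keep the name of the method and change the basis set: in electronic energy in the gas phase, the change from B3LYP-D3(BJ)/def2-SVP to B3LYP-D3(BJ)/def2-TZVP//B3LYP-D3(BJ)/def2-SVP lowers the barrier, counted from the reactant at its lowest located minimum, by 1.9 kcal/mol. Then we go on to the next name on the board: in electronic energy in the gas phase, the change from B3LYP-D3(BJ)/def2-SVP to M06-2X/def2-TZVP//B3LYP-D3(BJ)/def2-SVP raises the barrier, counted from the reactant at its lowest located minimum, by 7.7 kcal/mol. The remaining one is back in the basis set of the geometry: in electronic energy in the gas phase, the change from B3LYP-D3(BJ)/def2-SVP to PBE0-D3(BJ)/def2-SVP//B3LYP-D3(BJ)/def2-SVP raises the barrier, counted from the reactant at its lowest located minimum, by 3.1 kcal/mol.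

With the shifts on the board we write the barriers themselves underneath: keeping the structures of the saddle point and of the minima on both sides as B3LYP-D3(BJ)/def2-SVP gave them, the barrier in electronic energy above the reactant at its lowest located minimum in the gas phase is 23.2 kcal/mol at B3LYP-D3(BJ)/def2-SVP, 24.4 kcal/mol at B3LYP/def2-SVP, 21.3 kcal/mol at B3LYP-D3(BJ)/def2-TZVP, 30.9 kcal/mol at M06-2X/def2-TZVP and 26.3 kcal/mol at PBE0-D3(BJ)/def2-SVP.

The reaction energies get a corner of their own. For the geometry's own level we write a reaction energy in electronic energy between the separate, relaxed molecules of the two sides at B3LYP-D3(BJ)/def2-SVP in the gas phase that comes to -28.6 kcal/mol. Leaving out the dispersion term, we have a reaction energy in electronic energy between the separate, relaxed molecules of the two sides at B3LYP/def2-SVP//B3LYP-D3(BJ)/def2-SVP in the gas phase that comes to -30.3 kcal/mol. After the change of basis set the computed value is a reaction energy in electronic energy between the separate, relaxed molecules of the two sides at B3LYP-D3(BJ)/def2-TZVP//B3LYP-D3(BJ)/def2-SVP in the gas phase that comes to -28.5 kcal/mol. Beside it we put a reaction energy in electronic energy between the separate, relaxed molecules of the two sides at M06-2X/def2-TZVP//B3LYP-D3(BJ)/def2-SVP in the gas phase that comes to -23.4 kcal/mol. The bottom line of the corner is a reaction energy in electronic energy between the separate, relaxed molecules of the two sides at PBE0-D3(BJ)/def2-SVP//B3LYP-D3(BJ)/def2-SVP in the gas phase that comes to -30.1 kcal/mol.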